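You asked what it takes to swing the end ring through, and the answer starts at the piperazine ring of `Cc1c(F)c(N2CCN[C@H](C)C2)[cH:8][c:4]2c1c(=O)c(C(=O)O)[cH:1][n:2]2-[c:5]1[c:3](F)cc(F)c[cH:6]1`, compound P, where a methyl group sits on a ring carbon beside the nitrogen that carries hydrogen. Walk across the benzene ring holding that piperazine, past its methyl group and its fluorine, into the fused pyridone ring with its ketone and carboxylic acid, and you reach the ring nitrogen N2, bonded to C5 of a phenyl ring carrying fluorines. A neural network potential named OrbMol v2 supplied both geometries and energies. Now begin at the oxane ring of `Cn1c2ncnc([NH2:10])[c:11]2[c:15](-[c:12]2[c:17]([F:16])cc(NC(=O)c3cn(CC4CCOCC4)cc(-c4ccc(F)cc4)c3=O)c(F)[cH:18]2)[cH:14]1`, compound Q, and follow its methylene link to a pyridone nitrogen, then along the amide into a phenyl ring carrying fluorines, whose C12 is bonded to C15 of a pyrrole ring fused to a pyrimidine ring. In each the step is a biaryl-type turn through the plane. At the axis the two are alike in this: a phenyl ring with fluorine beside the bond meets a fused ring system. They differ in the atom on the fused side, the ring nitrogen N2 in the first drawing and the pyrrole carbon C15 in the second. Of the four atoms beside the axis of compound P, C4 belongs to a fused ring, C1 bears a hydrogen, C3 bears a fluorine and C6 bears a hydrogen. Which atoms meet as the ring goes through? At the top C4 of compound P faces C6 and C1 faces C3. At the outset the twist about N2-C5 of compound P is about 80°, at the top 16°, at the finish about 80°. On the edge where C4 of compound P faces C6, the closest contact at the top is H8···H6 at 1.87 Å. Numbers mean gas-phase electronic energy, measured from the starting form. That passage costs a barrier of 18.2 kcal/mol for compound P. A single starting conformer stands behind each barrier. The end of compound P lies at 0.1 kcal/mol against the start, which counts as level. The potential was trained to match ωB97M-V in def2-TZVPD. Now take the second walk to its axis. Of the four atoms beside the axis of compound Q, C11 belongs to a fused ring, C14 bears a hydrogen, C17 bears a fluorine and C18 bears a hydrogen. At the top C17 of compound Q faces C14 and C18 faces C11. At the top the twist about C12-C15 of compound Q comes to 20°; it is about 45° at the outset and about 45° at the finish. Where C17 of compound Q passes C14, the nearest approach is F16···H14 at 2.15 Å. Where C18 of compound Q passes C11, H18···H10 closes to 1.75 Å at the top. The path climbs to a saddle point 8.9 kcal/mol above the start for compound Q. The end minus the start of compound Q is 0.1 kcal/mol, too little to call one the lower. A single saddle point was located for each molecule, and more may exist. C12-C15 of compound Q goes from 1.47 Å at the outset to 1.48 Å at the top and to 1.47 Å at the finish. Compound Q passes over a barrier 9.3 kcal/mol lower than that of compound P. Look back at the far ends as well: compound P carries a carboxylic acid and a piperazine ring, compound Q an amide chain and a pyridone ring. These are different molecules, so a gap in barrier need not come from the axis alone.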